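The forecaster reasoned that neither molecule in `C=CC[N:1]=[N+:6]=[N-:5].FC[C:2]#[CH:7]>>C=CC[n:1]1[n:6][n:5][cH:7][c:2]1CF` was strongly activated. The step drawn here, read from left to right, is a 1,3-dipolar cycloaddition of an azide to an alkyne. Partner A is `C=CC[N:1]=[N+:6]=[N-:5]`, which bears N1, N5 and N6, and partner B is `[CH:7]#[C:2]CF`, which bears C2 and C7.

N1 carries the allyl group and C2 carries the fluoromethyl group. N5 is the terminal nitrogen of the azide chain and C7 bears a hydrogen. Two bonds form, N1-C2 and N5-C7, and they close a ring of five atoms.

How high would the barrier be? The forecaster argued that the allyl group was only a weak donor through its saturated carbon. It reasoned that the fluoromethyl group was a mild inductive acceptor with no conjugation to the triple bond. The forecaster concluded that the alkyne was close to an unactivated one, and it concluded that the climb would get no help from either molecule. The adjacent allyl and fluoromethyl groups of this orientation should push the barrier upward. It guessed a single value from these arguments.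

Which of the two forming bonds would be the shorter at the transition state? The forecaster mistook N5 for the more nucleophilic end of the azide, which is in fact the substituted nitrogen, N1. It reasoned that C7 was the more accessible end of the alkyne. N5-C7 should therefore be the shorter forming bond. N1-C2 should be the longer one, since it would join the two substituted centres. It guessed a value for each of them.

Where would the transition state sit along the path? The forecaster judged that both forming bonds would still be beyond bonding distance there. It thought that the alkyne would be only beginning to bend. It reasoned that the driving force toward the product would add to this picture. An early transition state should be the result.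

The energies are the place to begin, and the level is ωB97M-V/def2-TZVP//B3LYP-D3(BJ)/def2-SVP in the gas phase, the energies are given in electronic energy and a barrier is counted from the separated molecules, unless something else is named. The climb first comes out as a barrier of 11.1 kcal/mol in electronic energy above the separated molecules at B3LYP-D3(BJ)/def2-SVP in the gas phase. The calculation's main figure is a barrier of 17.2 kcal/mol in electronic energy above the separated molecules at ωB97M-V/def2-TZVP//B3LYP-D3(BJ)/def2-SVP in the gas phase. The blind forecast of 27.0 kcal/mol for the barrier in electronic energy above the separated molecules at ωB97M-V/def2-TZVP//B3LYP-D3(BJ)/def2-SVP in the gas phase proved 9.8 kcal/mol too high.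

What does the whole step come to, from one side of the arrow to the other? The balance is a reaction energy that comes to -77.3 kcal/mol in electronic energy between the separate, relaxed molecules of the two sides at ωB97M-V/def2-TZVP//B3LYP-D3(BJ)/def2-SVP in the gas phase.

What does it cost to bring each molecule into the shape it has at the top of the climb? The electronic distortion energy of partner B at B3LYP-D3(BJ)/def2-SVP in the gas phase, 7.3 kcal/mol, is smaller than that of partner A, 18.9 kcal/mol. Against this cost stands an electronic interaction energy of -15.0 kcal/mol between the two distorted partners at the transition state at B3LYP-D3(BJ)/def2-SVP in the gas phase.

How do the frontier orbitals of the two molecules line up? Partner A has the HOMO of partner A at -7.1 eV at B3LYP-D3(BJ)/def2-SVP and the LUMO of partner A at -0.8 eV at B3LYP-D3(BJ)/def2-SVP. Partner B has the HOMO of partner B at -7.8 eV at B3LYP-D3(BJ)/def2-SVP and the LUMO of partner B at 0.1 eV at B3LYP-D3(BJ)/def2-SVP. The gap from the HOMO of partner B to the LUMO of partner A at B3LYP-D3(BJ)/def2-SVP, 7.0 eV, is smaller than the gap from the HOMO of partner A to the LUMO of partner B at B3LYP-D3(BJ)/def2-SVP, 7.3 eV.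

How far apart are the reacting atoms at the saddle point? There they form a ring of five atoms. The optimised structure has N1-C2 measuring 2.21 Å at the transition state. The forecast of 2.30 Å for N1-C2 proved 0.09 Å too long, which counts as a hit. The same geometry has N5-C7 measuring 2.12 Å. The forecast of 2.15 Å for N5-C7 proved 0.03 Å too long, which counts as a hit.

What motion carries the system across the saddle point? The structure has a single imaginary frequency of 417i cm-1. N1-C2 makes up 35% of the stretching of the two forming bonds in the imaginary mode, and N5-C7 makes up 65% of the stretching of the two forming bonds in the imaginary mode. The path runs in one stage.

Charge comes next, and bond orders are Wiberg bond orders in the IAO basis and charges are IAO charges, at B3LYP-D3(BJ)/def2-SVP. On the nitrogen side, N1 carries a charge of -0.30 e on N1 at the reactant end of the path and then a charge of -0.22 e on N1 at the transition state, and N5 carries a charge of -0.18 e on N5 at the reactant end of the path and then a charge of -0.15 e on N5 at the transition state. On the carbon side, C2 shows a charge of -0.04 e on C2 at the reactant end of the path and then a charge of -0.02 e on C2 at the transition state, and C7 shows a charge of -0.21 e on C7 at the reactant end of the path and then a charge of -0.21 e on C7 at the transition state. The two molecules as wholes carry a net charge of 0.00 e on partner A at the transition state and a net charge of 0.00 e on partner B at the transition state.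

Finally, how far has the bonding come at the saddle point? The bond order of N1-C2 at the transition state, 0.26, is smaller than that of N5-C7, 0.33. The bonds of the two starting molecules stand at a bond order of 1.46 for N1-N6 at the transition state, a bond order of 2.11 for N6-N5 and a bond order of 2.53 for C2-C7. For scale, the finished ring has N1-C2 measuring 1.36 Å at the product end of the path and N5-C7 measuring 1.36 Å. N1-C2 has made 20% of its change in bond order at the transition state, and N5-C7 has made 24% of its change in bond order. The two forming bonds have made 22% of their change in bond order on average. The blind forecast that the transition state would be early holds: this is an early transition state.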